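`C[C:8](C)=[N:6][N:1](C)[CH2:2]C`

Two methyl groups sit on C8, and a methyl group and an ethyl group sit on N1 in `C[C:8](C)=[N:6][N:1](C)[CH2:2]C>>C[C:8](C)=[N+:6]([N-:1]C)[CH2:2]C`; C2 is the methylene end of that ethyl group, and it bears two hydrogens and the ethyl group's methyl carbon. The steps of its class are taken from two public data sets and computed anew: those in which the same pattern of bonds between the same elements forms, breaks and changes in order.

How are the reacting atoms linked in the reactant? C8 is joined to N6 by a double bond, and N6 is joined to N1 by a single bond. N6 carries no substituent of its own: C8 and N1 are its two neighbours. N1 has three neighbours, N6, C2 and the methyl carbon. Every atom of this molecule is uncharged as drawn, and the molecule holds no ring.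

Which bonds change? C2-N1 breaks and C2-N6 forms: one bond of each kind, both at C2. The ethyl group passes from one nitrogen to the neighbouring nitrogen of the same chain, and no second molecule takes part in the step.

Which parts stay as drawn? C2 keeps its two hydrogens and its methyl carbon. C8 keeps its two methyl groups, and C8-N6 is drawn double in both structures. The methyl group on N1 stays there, and the two nitrogens remain joined by a single bond.

What is new in the product? N6 now bears the ethyl group and a formal positive charge, while N1 bears a formal negative charge. The molecule is neutral overall, its two opposite charges on adjacent atoms, and it too holds no ring.

Geometries from B3LYP-D3(BJ)/def2-SVP; on them electronic energies in the gas phase, barriers from the minimum at the reactant end of the path. 89.5 kcal/mol at M06-2X/def2-TZVP, 89.6 kcal/mol at ωB97M-V/def2-TZVP: this step's barrier moves by +0.1 kcal/mol between the two. Among the 59 steps of its class computed alike the median move is -0.1 kcal/mol; between -1.8 kcal/mol and +0.6 kcal/mol lie eight of ten: this step lies inside that span. Between M06-2X/def2-TZVP and ωB97M-V/def2-TZVP the class's median move is small, -0.1 kcal/mol: on a next step of this class computed alike it is the allowance that counts: 1.7 kcal/mol around the barrier at M06-2X/def2-TZVP with the median added, as in eight of ten or more of these steps. On this step itself 89.5 kcal/mol with the median added gives 89.4 kcal/mol, 0.2 kcal/mol from the 89.6 kcal/mol at ωB97M-V/def2-TZVP: within that allowance; without the median added the miss is 0.1 kcal/mol; this step is one of the 59 steps counted.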